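At the reactant end of the path, before any bond has started to change, what does the molecule hold? It is `C[C:5]#[N+:2][N-:3]/[C:8](C)=[N:6]/c1cccc([N+](=O)[O-])c1`: an open chain of five atoms, running C5, N2, N3, C8, N6. C5 and N2 share a triple bond, and C8 and N6 share a double bond. N3 is singly bonded to N2 and to C8. N2 carries a formal positive charge and N3 a formal negative charge.

What stands at the other end of the path? It is `C[c:5]1[n:2][n:3][c:8](C)[n:6]1-c1cccc([N+](=O)[O-])c1`. This product is a five-membered ring of three nitrogens and two carbons. Neither N2 nor N3 carries a formal charge there.

As drawn, from left to right, this step is a ring closure of an N-imidoyl nitrile imine to a 4H-1,2,4-triazole.

Which bond is new? C5-N6 forms, and it is the one bond that forms in this step. It joins the two ends of the chain, so a ring closes. No bond breaks: each link of the reactant is still there in the product, and no atom enters or leaves.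

What becomes of the bonds already in the chain? Take the product written with localised bonds. C8-N6, double in the reactant, drops to a single bond. N3-C8, single in the reactant, rises to a double bond. C5-N2 is triple in the reactant and double in that drawing of the product. The new C5-N6 is a single bond in the same drawing.

What do the reacting atoms bear? C5 bears a methyl group, on the side away from N2 in the chain. C8 bears a second methyl group, and N6 is its neighbour. N6 bears a phenyl ring, and that ring carries a nitro group meta to N6. N2 and N3 bear no substituent.

Where do these groups stand in the product? C5 and C8 each keep their methyl group, and N6 keeps its phenyl ring. N6 now has three bonds: to C5, to C8 and to a carbon of the phenyl ring. C5 and C8 are the two ring neighbours of N6, and N2 and N3 are the two adjacent ring nitrogens on the opposite side.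

How far a bond has come means the share that it has made of its change in Wiberg bond order between the path's two ends; energies are electronic, at B3LYP-D3(BJ)/def2-SVP, in the gas phase, counted from the minimum at the reactant end of the path. This step's barrier is 5.5 kcal/mol and its reaction energy -48.1 kcal/mol. The saddle point has C5-N6 at 2.45 Å (bond order 0.17). There the forming bond has come 11% of its way; in its class, 39 steps computed alike, the median is 11% and eight of ten lie between 10% and 12%: this step lies at that median. Halved at the median of their reaction energies, -50.8 kcal/mol, these steps show a median of 11% at the saddle points of the more downhill half and of 11% in the other half: within a point of each other: in this class the two halves do not part; this step is of the less downhill half. Three classes, computed alike and ordered by their median reaction energies, each with that median and, behind it, the median of how far the bonds have come at its saddle points: this step's class, 39 steps: -50.8 kcal/mol, 11%; a [2+2] cycloaddition of a ketene with a carbonyl compound to a beta-lactone, 379 steps: -30.4 kcal/mol, 34%; a [2+2] cycloreversion of a beta-lactone to a ketene and a carbonyl compound, 167 steps: +25.3 kcal/mol, 62%. Within one point of the median of this step's class: there lie eight of ten or more of its steps, and so much a next step of the class has to allow for. This step's reaction energy is better taken from ωB97M-V/def2-TZVP, which on the same geometries gives -55.3 kcal/mol. At ωB97M-V/def2-TZVP the median reaction energy for this step's class would be about -59 kcal/mol in place of -50.8 kcal/mol.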